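Which bonds change in the step `CC(C)O[C:5](=[O:9])[CH2:3][Si:4](C)(C)C>>CC(C)O[C:5]([O:9][Si:4](C)(C)C)=[CH2:3]`, how far is its barrier corrected, and what margin does that leave for a further reaction of its class? Si4-O9 has to form and Si4-C3 has to break; C3-C5 rises to a double bond and C5-O9 drops to a single bond. As drawn, from left to right, this step is a 1,3-shift of a silyl group from carbon to oxygen.

The reactant is an uncharged, open-chain ester. Its carbonyl carbon, C5, has three neighbours: the doubly bonded O9, the unlabelled oxygen of an isopropoxy group, and the methylene carbon C3. C3 stands between C5 and Si4 and bears two hydrogens. Si4 has four carbon neighbours, namely C3 and three methyl groups. O9 has C5 as its one neighbour. Si4, C3, C5 and O9 make up an unbranched run of four atoms, with silicon at one end and oxygen at the other. Neither molecule contains a ring as drawn.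

Three parts of the molecule stay in place through the step: the isopropoxy group on C5, the three methyl groups on Si4 and the two hydrogens on C3. The bond from C5 to the isopropoxy oxygen is a single bond on both sides of the arrow, and no hydrogen changes its position.

The product is an uncharged, open-chain isomer of the reactant. New in it are the Si4-O9 bond and the C3-C5 double bond: C3 is a terminal methylene, C5 bears two singly bonded oxygens, O9 bridges C5 and Si4, and Si4 has one oxygen and three carbon neighbours.

Both barriers count from the reactant at its lowest located minimum, at B3LYP-D3(BJ)/def2-SVP in the gas phase, with geometries and harmonic frequencies of that level; in this class one molecule passes through the saddle point. Zero-point energy is what a molecule's vibrations keep at absolute zero; a barrier takes in its change from starting point to saddle point. 40.1 kcal/mol in electronic energy, 39.0 kcal/mol with zero-point energy: a correction of -1.1 kcal/mol. 135 reactions counted for the class: a median correction of -1.0 kcal/mol, four in five between -1.2 kcal/mol and -0.8 kcal/mol. A margin of 0.2 kcal/mol around the electronic barrier less 1.0 kcal/mol took in at least four in five of these reactions: keep it for a further reaction. Here: 39.1 kcal/mol with the median correction, 39.0 kcal/mol by the calculation: 0.1 kcal/mol apart, inside the margin.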